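`C[c:1]1[o:3][c:6](=O)[nH][c:4]1C`

I start with the ring in which the bonds change. At the saddle point the reacting atoms C1, O3, C6 and C4 form a ring of four atoms. I keep that in view and go back to the drawn structures.

The reactant is `C[c:1]1[o:3][c:6](=O)[nH][c:4]1C`. It is a ring of five atoms as drawn. O3 links C1 to the carbonyl carbon C6. The nitrogen links C6 to C4. C1 and C4 each carry a methyl group and are joined to each other.

The product is `C[C:1](=[O:3])[C:4]1(C)N[C:6]1=O`. Now C6 is attached to C4, and a ring of three atoms stands there: C4, the nitrogen, C6. C1 hangs outside it as an acetyl carbon.

I list the changes. C6-O3 breaks. C6-C4 forms. C1-O3 rises to a double bond. C1-C4 drops to a single bond. So C6 leaves O3 and moves over to C4, while the nitrogen stays bound to both C6 and C4 throughout.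

Now I need energies, and I fix the convention: what follows is electronic energy at B3LYP-D3(BJ)/def2-SVP in the gas phase wherever nothing else is named, with each barrier counted from the minimum at the reactant end of the path. The saddle point and the minima on both sides were optimised at B3LYP-D3(BJ)/def2-SVP. The other two levels are single points on those structures.

How high is the barrier at each of the three levels? For this migration of C6, keeping the structures of the saddle point and of the minima on both sides as B3LYP-D3(BJ)/def2-SVP gave them, the barrier in electronic energy above the minimum at the reactant end of the path in the gas phase is 65.3 kcal/mol at B3LYP-D3(BJ)/def2-SVP, 68.2 kcal/mol at M06-2X/def2-TZVP and 66.1 kcal/mol at ωB97M-V/def2-TZVP.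

What separates the two ends of the path? The geometry's own level yields a reaction energy in electronic energy between the minima at the two ends of the path at B3LYP-D3(BJ)/def2-SVP in the gas phase that comes to 41.9 kcal/mol. Next I take a reaction energy in electronic energy between the minima at the two ends of the path at M06-2X/def2-TZVP//B3LYP-D3(BJ)/def2-SVP in the gas phase that comes to 41.0 kcal/mol. The third level yields a reaction energy in electronic energy between the minima at the two ends of the path at ωB97M-V/def2-TZVP//B3LYP-D3(BJ)/def2-SVP in the gas phase that comes to 40.5 kcal/mol.

Now the shifts of the barrier, in the same order of levels. Set against B3LYP-D3(BJ)/def2-SVP, M06-2X/def2-TZVP//B3LYP-D3(BJ)/def2-SVP raises the barrier, counted from the minimum at the reactant end of the path, by 3.0 kcal/mol, both in electronic energy in the gas phase. Set against B3LYP-D3(BJ)/def2-SVP, ωB97M-V/def2-TZVP//B3LYP-D3(BJ)/def2-SVP moves the barrier, counted from the minimum at the reactant end of the path, by 0.8 kcal/mol, which counts as about the same, both in electronic energy in the gas phase.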